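Read the groups off the drawing of `O=c1o[cH:9][cH:3][cH:6][cH:7]1.C/[CH:5]=[CH:8]\Cl>>C[C@H:5]1[C@@H:9]2OC(=O)[C@@H:7]([CH:6]=[CH:3]2)[C@H:8]1Cl` before anything else. In the ring of `O=c1[cH:7][cH:6][cH:3][cH:9]o1`, C9 is bonded to the ring oxygen and C7 is bonded to the carbonyl carbon, with C3 and C6 linking the two. In `C/[CH:5]=[CH:8]\Cl`, C5 carries the methyl group and C8 carries the chlorine. As drawn, from left to right, this step is a Diels-Alder reaction of a 2-pyrone with an alkene. Two bonds form, C7-C8 and C9-C5, and the drawn product is `C[C@@H:5]1[C@H:8](Cl)[C@@H:7]2[CH:6]=[CH:3][C@H:9]1OC2=O`. C6-C3 rises to a double bond. C3-C9 drops to a single bond, C7-C6 drops to a single bond and C8-C5 drops to a single bond.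

The forecaster judged the two partners poorly matched, since the alkene would be neither strongly electron-poor nor strongly electron-rich. It reasoned that the ring would have to give up some delocalization. The forecaster inferred a firm figure for the barrier above the complex of the partners. It reasoned, mistakenly, that the ring oxygen would push density into C9 and make C9 the nucleophilic end; that push in fact makes the far end, C7, the nucleophilic one. It thought, also mistakenly, that C7 would be the electrophilic end through its link to the carbonyl group, which in fact makes C9 the electrophilic end. The forecaster argued that the push from the chlorine lone pairs would land on C5. It concluded that C9-C5 would change before C7-C8. The forecaster expected a transition state near the centre of the path. It expected a path in one stage, with no intermediate and no flat shelf.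

Now for the calculation. The level is B3LYP-D3(BJ)/def2-SVP in the gas phase, the energies are given in electronic energy and a barrier is counted from the complex of the two partners, unless something else is named. The charges are IAO charges and the bond orders are of Wiberg's kind, in the IAO basis.

Watch C7-C8 and C9-C5 on the climb: at 26% of the stretch of the path in which the bonds change, the electronic energy at B3LYP-D3(BJ)/def2-SVP in the gas phase is 20.8 kcal/mol above the complex of the two partners, with C7-C8 at 2.47 Å (bond order 0.14), C9-C5 at 2.33 Å (0.18). Where does the transition state lie? The transition state lies at 47% of the stretch of the path in which the bonds change. The blind forecast that the transition state would be central holds: the two forming bonds have made 41% of their change in bond order at the transition state, on average: by that measure (under 40% early, over 60% late) it is central; where it lies on the way, in per cent of the stretch, is another measure.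

How high is the pass? The calculation gives a 28.1 kcal/mol barrier in electronic energy above the complex of the two partners at ωB97M-V/def2-TZVP//B3LYP-D3(BJ)/def2-SVP in the gas phase. Beside it stands a 26.0 kcal/mol barrier in electronic energy above the complex of the two partners at B3LYP-D3(BJ)/def2-SVP in the gas phase. The blind forecast of 26.0 kcal/mol for the barrier in electronic energy above the complex of the two partners at B3LYP-D3(BJ)/def2-SVP in the gas phase proved exactly right, which counts as a hit.

Do the two new bonds change one after the other? The blind forecast that C9-C5 would change before C7-C8 along the path has the numbers leaning in its favour: they put C9-C5 ahead, though not by enough on every measure for a firm call. How many stages does the path have? The forecast that the path would run in one stage holds: the path has a single stage.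

Downstream of the transition state, the bonds to read are again C7-C8 and C9-C5: at 95% of the stretch of the path in which the bonds change, the electronic energy at B3LYP-D3(BJ)/def2-SVP in the gas phase is 6.2 kcal/mol below the complex of the two partners, with C7-C8 at 1.78 Å (bond order 0.86), C9-C5 at 1.63 Å (0.92). The path goes on beyond the point at 95% of that stretch: the energy there is still 10.2 kcal/mol above the minimum at the product end of the path. The calculation gives a reaction energy that comes to -16.4 kcal/mol in electronic energy between the minima at the two ends of the path at B3LYP-D3(BJ)/def2-SVP in the gas phase. With the geometries unchanged, a better level, ωB97M-V/def2-TZVP, gives this step a reaction energy of -23.4 kcal/mol.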